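`C1CC1[N+:6](=[CH2:5])[O-:4].c1cc(C[C:7]#[CH:8])co1`

Take the ring of five reacting atoms, O4, N6, C5, C7 and C8, and keep your eye on it through this whole case. Here it is in the cyclopropyl member, `C1CC1[N+:6](=[CH2:5])[O-:4].c1cc(C[C:7]#[CH:8])co1>>c1cc(C[C:7]2=[CH:8][O:4][N:6](C3CC3)[CH2:5]2)co1`, and here in the phenyl member, `c1ccc([N+:6](=[CH2:5])[O-:4])cc1.c1cc(C[C:7]#[CH:8])co1>>c1ccc([N:6]2[CH2:5][C:7](Cc3ccoc3)=[CH:8][O:4]2)cc1`. What do you see changing? Two bonds form, C5-C7 and O4-C8, and the ring closes. C5-N6 drops to a single bond, and C7-C8 goes from triple as drawn to double. The formal charges on N6 and O4 are gone in the product.

What has been altered between the two reactions? One group only, the one on N6. Cyclopropyl stands there in one member, phenyl in the other; the other reactant, `C#CCc1ccoc1`, is the same in both. Where does that group sit relative to the reacting atoms? N6 gains no new bond, yet it is bonded to C5 and to O4, and each of these gains one. The group stands on a ring atom, next to both atoms that gain a bond.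

Three questions are now open for you. How high is the barrier in each member? Where on the path does each transition state stand? How far have the two new bonds come there, and how evenly?

Take the barrier. Energies are given in electronic energy at ωB97M-V/def2-TZVP//B3LYP-D3(BJ)/def2-SVP in the gas phase and a barrier is counted from the separated molecules, unless something else is named. Between the two reactions, going from the phenyl member to the cyclopropyl member raises the barrier in electronic energy above the separated molecules at ωB97M-V/def2-TZVP//B3LYP-D3(BJ)/def2-SVP in the gas phase by 4.6 kcal/mol, from 9.4 kcal/mol to 14.0 kcal/mol.

Now to the saddle points, one member beside the other. The bond orders are of Wiberg's kind, in the IAO basis, at B3LYP-D3(BJ)/def2-SVP. Where does each stand on the path? The transition state is early in both members. Next come the bonds, one at a time. C5 is bonded to N6 and closes onto C7. O4 is bonded to N6 as well and closes onto C8. How far has C5-C7 come in each member? And O4-C8? How evenly do the two move? The two members are about the same in the mean share of their change in bond order that the two forming bonds have made, the share of its change in bond order that C5-C7 has made, the share of its change in bond order that O4-C8 has made and the synchronicity, all at the transition state.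

Where does the step end? In each product the ring is closed, with the group still on N6. Set the two reaction energies side by side: the reaction energy in electronic energy between the separate, relaxed molecules of the two sides at ωB97M-V/def2-TZVP//B3LYP-D3(BJ)/def2-SVP in the gas phase for the phenyl member, -53.1 kcal/mol, is lower than that for the cyclopropyl member, -50.3 kcal/mol.

A second pair of barriers remains for you to set beside the first: the barrier in electronic energy above the separated molecules at B3LYP-D3(BJ)/def2-SVP in the gas phase for the cyclopropyl member, 9.0 kcal/mol, is higher than that for the phenyl member, 3.9 kcal/mol.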